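In `CCC[c:7]1[n:4][n:3][n:6](C)[n:5]1>>CCC[C:7]#[N+:5][N-:6]C.[N:4]#[N:3]`, C7-N4 and N6-N3 are the two bonds that break, and none is drawn as forming. The ring is a tetrazole, five-membered, with four nitrogen atoms and one carbon. N3 and N4 leave as dinitrogen, drawn with a triple bond, and C7 and N5 are drawn with a triple bond in the other product, which keeps the methyl group on N6. The second reaction, `C[n:6]1[n:3][n:4][c:7](-c2ncco2)[n:5]1>>C[N-:6][N+:5]#[C:7]c1ncco1.[N:3]#[N:4]`, has the same labels and the same two breaking bonds. Only the group on C7 differs: propyl in the one member, oxazol-2-yl in the other, a five-membered ring bound through the carbon between its nitrogen and oxygen atoms. That group stands directly on C7, an end of the breaking bond C7-N4. The other breaking bond, N6-N3, stands off from the group: N5 lies between C7 and N6, and N4 between C7 and N3.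

What does this exchange do to the barrier? What does it do at C7 and N4, the ends of C7-N4, and what at N6 and N3?

Energies are given in electronic energy at ωB97M-V/def2-TZVP//B3LYP-D3(BJ)/def2-SVP in the gas phase, unless something else is named, and a barrier is counted from the minimum at the reactant end of the path. On the barrier itself, from the propyl member to the oxazol-2-yl member the barrier in electronic energy above the minimum at the reactant end of the path at ωB97M-V/def2-TZVP//B3LYP-D3(BJ)/def2-SVP in the gas phase goes up by 1.2 kcal/mol, from 50.7 kcal/mol to 51.9 kcal/mol.

Attention now turns to the saddle point of each member. The bond orders are of Wiberg's kind, in the IAO basis and the charges are IAO charges, at B3LYP-D3(BJ)/def2-SVP. The transition state is late in both members, and the two members are about the same in the mean share of their change in bond order that the two breaking bonds have made and the synchronicity, all at the transition state. What remains to compare is the charge on the reacting atoms, beginning at the atom that bears the group. At C7, the charge on C7 at the transition state of the oxazol-2-yl member, 0.06 e, is more negative than that at the transition state of the propyl member, 0.10 e. The partner of C7 in the breaking bond is N4, and there the charge on N4 at the transition state of the propyl member, -0.07 e, is more negative than that at the transition state of the oxazol-2-yl member, -0.04 e. For N6, one end of N6-N3, the calculation assigns a charge of -0.18 e on N6 at the transition state of the propyl member and a charge of -0.16 e on N6 at the transition state of the oxazol-2-yl member. N3 carries a charge of -0.06 e on N3 at the transition state of the propyl member, against a charge of -0.04 e on N3 at the transition state of the oxazol-2-yl member.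

Where does the step end? The reaction energy in electronic energy between the minima at the two ends of the path at ωB97M-V/def2-TZVP//B3LYP-D3(BJ)/def2-SVP in the gas phase for the oxazol-2-yl member, 24.2 kcal/mol, is lower than that for the propyl member, 25.8 kcal/mol.

One pair of barriers remains to be set beside the first. The calculation also holds a barrier for the propyl member of 43.9 kcal/mol in electronic energy above the minimum at the reactant end of the path at B3LYP-D3(BJ)/def2-SVP in the gas phase. Next to it stands a barrier for the oxazol-2-yl member of 43.5 kcal/mol in electronic energy above the minimum at the reactant end of the path at B3LYP-D3(BJ)/def2-SVP in the gas phase.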